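`N#C[C:1]#[N+:2][O-:5].C[C:3](C)=[CH:4]C=O`

C1-C3 and O5-C4: are these the two bonds to be made in `N#C[C:1]#[N+:2][O-:5].C[C:3](C)=[CH:4]C=O>>C[C:3]1(C)[C:1](C#N)=[N:2][O:5][C@H:4]1C=O`, and does any bond have to break?

The step drawn here, read from left to right, is a 1,3-dipolar cycloaddition of a nitrile oxide to an alkene.

What is the nitrile oxide here? C1 is triply bonded to N2, and N2 is bonded to O5. N2 carries the positive formal charge and O5 the negative one. C1 bears a cyano group as its one substituent.

What is the alkene? It is an unsaturated aldehyde with a double bond between C3 and C4. C3 bears two methyl groups. C4 bears one hydrogen and the formyl group, and the carbon-oxygen double bond of that group stands unchanged on both sides of the arrow.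

Which end of the nitrile oxide meets which end of the alkene? C1 meets C3, the carbon with the two methyl groups, and C1-C3 forms. O5 meets C4, the carbon with the formyl group, and O5-C4 forms.

What happens to the bonds already present? None breaks. C1-N2 drops to a double bond, and C3-C4 drops to a single bond. N2-O5 is drawn as a single bond on both sides of the arrow, and the formal charges on N2 and O5 are absent from the product.

What is new in the product? A ring of five atoms runs through C1, N2, O5, C4 and C3. C3 is now a quaternary carbon. C4 is a stereocentre, drawn with a defined configuration, and it holds the formyl group.

Counted from the separated molecules: electronic energies, gas phase, geometries from B3LYP-D3(BJ)/def2-SVP throughout.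

Between B3LYP-D3(BJ)/def2-SVP and B3LYP-D3(BJ)/def2-TZVP this step's barrier moves by +2.0 kcal/mol: from 10.9 kcal/mol to 12.9 kcal/mol.

Of its class 1,453 steps are computed alike: for them that move has a median of +2.9 kcal/mol, and eight of ten lie between +2.1 kcal/mol and +4.0 kcal/mol: this step lies under the lower end of that span.

What to allow for on a next step of this class computed alike: 1.1 kcal/mol around the barrier at B3LYP-D3(BJ)/def2-SVP with the class's median added, as in eight of ten or more of these steps.

Held against this step: the sum, 13.8 kcal/mol, lies 0.9 kcal/mol from the barrier at B3LYP-D3(BJ)/def2-TZVP, 12.9 kcal/mol: inside the allowance.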